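The forecaster thought at once of a four-electron ring closure on seeing `C[C:6](/[CH:7]=[CH:4]/O)=[CH:1]\N` drawn next to `C[C:6]1=[CH:7][CH:4](O)[CH:1]1N`. The open chain runs C1, C6, C7, C4, with the amino group on C1, the methyl group on C6 and the hydroxyl group on C4. In the product the two chain ends are joined, so a ring of four carbon atoms closes. C4-C1 forms as the new bond. C6-C1 drops to a single bond, C4-C7 drops to a single bond, and C6-C7 rises to a double bond.

The forecaster reasoned that making a four-membered ring should be costly, and that the transition state would already have to pay for much of that cost. It thought, mistakenly, that the amino and hydroxyl groups on the two bonding carbons would do nothing to ease the closure and would get in each other's way as the ends twist past one another; in this E,E diene both point outward, clear of each other, and outward donors are known to stabilize a conrotatory transition state. The forecaster assumed that the extended chain would have to turn about its middle bond beforehand, and that this should add something to the climb. On the geometry, the forecaster pictured the two end carbons still held apart at the saddle point but already bending toward the product. The forecaster judged that the product would lie above the open chain in energy, and it inferred that the transition state would come late.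

Now to what the calculation gives, starting with the geometry. It finds that the path has a single stage, and the saddle point carries a single imaginary frequency of 399i cm-1. There the calculation puts C4-C1 measuring 2.11 Å at the transition state, against C4-C1 measuring 1.59 Å at the product end of the path.

A word on the bookkeeping of electrons: the bond orders are of Wiberg's kind, in the IAO basis and the charges are IAO charges, at B3LYP-D3(BJ)/def2-SVP. The calculation gives C4-C1 with a bond order of 0.50 at the transition state, and C4-C1 has covered 52% of the way to its product bond order. Around the rest of the ring it gives C6-C1 with a bond order of 1.22, C6-C7 with a bond order of 1.58 and C4-C7 with a bond order of 1.26. The charges on the two bonding carbons are worth a look as well. The calculation finds a charge of -0.05 e on C1 at the reactant end of the path and a charge of 0.04 e on C4. At the saddle point it finds a charge of -0.06 e on C1 at the transition state and a charge of 0.03 e on C4.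

What does the closure cost? For the energies, barriers are counted from the minimum at the reactant end of the path; unless something else is named they are given in electronic energy, in the gas phase, at ωB97M-V/def2-TZVP//B3LYP-D3(BJ)/def2-SVP. The calculation gives a 31.5 kcal/mol barrier in electronic energy above the minimum at the reactant end of the path at ωB97M-V/def2-TZVP//B3LYP-D3(BJ)/def2-SVP in the gas phase. For the ring against the open chain it gives a reaction energy of 9.0 kcal/mol in electronic energy between the minima at the two ends of the path at ωB97M-V/def2-TZVP//B3LYP-D3(BJ)/def2-SVP in the gas phase.

That leaves the guesses, one at a time. On the distance between the chain ends, the blind forecast of 2.12 Å for C4-C1 at the transition state came out 0.01 Å too long, which counts as a hit. On the height of the climb, the blind forecast of 42.0 kcal/mol for the barrier in electronic energy above the minimum at the reactant end of the path at ωB97M-V/def2-TZVP//B3LYP-D3(BJ)/def2-SVP in the gas phase came out 10.5 kcal/mol too high. On where the saddle point lies along the path, the blind forecast that the transition state would be late does not hold: the saddle point is central.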